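The forecaster had before it only the drawn structures, the list of bonds that change, and the method to be used; no energy, length or bond order from the calculation was available to it. The reactant is `[H]/[N:5]=[C:4](C)/[CH:1]=[CH:7]/N`, an open chain in which the imine nitrogen N5 is joined to C4, C4 to C1, and C1 to C7, with a methyl group on C4 and an amino group on C7. The product is `C[C:4]1=[CH:1][C@H:7](N)[NH:5]1`. In it N5, C4, C1 and C7 make up a ring of four atoms. C7-N5 forms. C1-C7 drops to a single bond, C4-C1 rises to a double bond, and C4-N5 drops to a single bond. No bond breaks.

From these structures the forecaster reasoned that the closure would give up delocalised bonding along the chain in exchange for a small ring. It expected the step to cost energy for that reason, and it expected the transition state to lie beyond the midpoint of the path. The forming bond should then already be fairly short at the saddle point. The forecaster thought that the amino group on C7 would push electron density along the chain toward N5. It expected positive character to build at C7 and negative character at N5, and it reasoned that this polarisation should ease the making of the new bond. The methyl group on C4 was thought to give a small further help. The forecaster concluded that the barrier would stay high in absolute terms, though it should sit somewhat below that of a plain closure of this kind.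

The geometry comes before the energy. According to the calculation, the path runs in one stage. The saddle point shows C7-N5 at 2.01 Å at the transition state, and the finished ring has C7-N5 at 1.54 Å at the product end of the path. For the electronic description, by bond order is meant the Wiberg bond order in the IAO basis, by charge the IAO charge, at B3LYP-D3(BJ)/def2-SVP. The calculation gives a C7-N5 bond order of 0.49 at the transition state, and C7-N5 has covered 50% of the way to its product bond order. Around the ring it gives a C1-C7 bond order of 1.15, a C4-C1 bond order of 1.51 and a C4-N5 bond order of 1.38. On the question of polarisation, the carbon terminus carries a charge of 0.03 e on C7 at the reactant end of the path and a charge of 0.12 e on C7 at the transition state. The nitrogen terminus carries a charge of -0.49 e on N5 at the reactant end of the path and a charge of -0.51 e on N5 at the transition state.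

For the energies, the level is ωB97M-V/def2-TZVP//B3LYP-D3(BJ)/def2-SVP in the gas phase and the energies are given in electronic energy, unless something else is named; a barrier is counted from the minimum at the reactant end of the path. The calculation gives a barrier of 35.2 kcal/mol in electronic energy above the minimum at the reactant end of the path at ωB97M-V/def2-TZVP//B3LYP-D3(BJ)/def2-SVP in the gas phase. For the ring relative to the open chain it gives a reaction energy of 19.6 kcal/mol in electronic energy between the minima at the two ends of the path at ωB97M-V/def2-TZVP//B3LYP-D3(BJ)/def2-SVP in the gas phase.

The verdicts can be taken item by item. On the height of the climb, the blind forecast of 34.0 kcal/mol for the barrier in electronic energy above the minimum at the reactant end of the path at ωB97M-V/def2-TZVP//B3LYP-D3(BJ)/def2-SVP in the gas phase came out 1.2 kcal/mol too low, which counts as a hit. On the new bond, the blind forecast of 1.98 Å for C7-N5 at the transition state came out 0.03 Å too short, which counts as a hit. On the place of the saddle point along the path, the blind forecast that the transition state would be late does not hold: the saddle point is central.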